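I start with what is drawn. The small molecule is `[N-:3]=[N+:7]=[O:2]`: N3 carries the negative formal charge at one end, N7 carries the positive one in the middle, and O2 stands at the other end. Its partner is `CCC(=O)/[CH:6]=[CH:4]\C`. The double bond C4-C6 has two distinct ends. C6 bears the propanoyl group, with the carbonyl carbon joined directly to it. C4 bears a methyl group. The two substituents are drawn cis.

N3 and O2 must each reach one alkene carbon, and I count two ways to pair them. One way is `[N-:3]=[N+:7]=[O:2].CCC(=O)/[CH:6]=[CH:4]\C>>CCC(=O)[C@H:6]1[N:3]=[N:7][O:2][C@H:4]1C`. Here O2-C4 forms and N3-C6 forms, and the carbon with the propanoyl group ends up bonded to nitrogen. I call this the propanoyl-bearing carbon at nitrogen path. The other way is `[N-:3]=[N+:7]=[O:2].CCC(=O)/[CH:6]=[CH:4]\C>>CCC(=O)[C@@H:6]1[O:2][N:7]=[N:3][C@@H:4]1C`. Here O2-C6 forms and N3-C4 forms. This one is the propanoyl-bearing carbon at oxygen path. On either path C4-C6 and O2-N7 each drop to a single bond. The product ring has five atoms: two carbons, two nitrogens and one oxygen.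

Which pairing should be the one to look at? The forecaster reasoned that N3 would be the nucleophilic end and O2 the electron-poor end, which is probably mistaken: in nitrous oxide the oxygen is usually the nucleophilic end and the terminal nitrogen the electrophilic one. It reasoned that the propanoyl group would pull density from the double bond and make C4 the electrophilic site. The forecaster argued that C6 would stay relatively rich. From its premise about N3 and O2, the forecaster judged that N3 on C4 with O2 on C6 would be the matched pairing, and that the reverse would be mismatched. The forecaster expected that the propanoyl-bearing carbon at oxygen path would have the lower barrier, and that a clear gap would separate the two paths.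

Now the energies. The setting, unless another is named: electronic energy, ωB97M-V/def2-TZVP//B3LYP-D3(BJ)/def2-SVP, the gas phase, with a barrier measured from the separated molecules. The blind forecast that the propanoyl-bearing carbon at oxygen path would have the lower barrier does not hold: the barrier in electronic energy above the separated molecules at ωB97M-V/def2-TZVP//B3LYP-D3(BJ)/def2-SVP in the gas phase on the propanoyl-bearing carbon at oxygen path, 29.4 kcal/mol, is higher than that on the propanoyl-bearing carbon at nitrogen path, 27.0 kcal/mol. On the size of the separation, the blind forecast of 2.5 kcal/mol for the gap by which the propanoyl-bearing carbon at oxygen path would lie below the other, both barriers taken in electronic energy above the separated molecules at ωB97M-V/def2-TZVP//B3LYP-D3(BJ)/def2-SVP in the gas phase, came out 4.9 kcal/mol too large.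

The propanoyl-bearing carbon at nitrogen path is favoured over the propanoyl-bearing carbon at oxygen path, of the paths computed. In the calculation, the barrier in electronic energy above the separated molecules at ωB97M-V/def2-TZVP//B3LYP-D3(BJ)/def2-SVP in the gas phase of the propanoyl-bearing carbon at nitrogen path lies 2.4 kcal/mol below that of the propanoyl-bearing carbon at oxygen path.

I want to see the two saddle points. On each path the reacting atoms form a ring of five atoms, and the carbonyl on C6 is s-cis. The bond orders are of Wiberg's kind, in the IAO basis, at B3LYP-D3(BJ)/def2-SVP.

I take the propanoyl-bearing carbon at nitrogen path. Its saddle point shows 2.01 Å for O2-C4 and 2.05 Å for N3-C6 at the transition state of the propanoyl-bearing carbon at nitrogen path. Here O2-C4 has covered 41% of the way to its product bond order, and N3-C6 has covered 43% of the way to its product bond order.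

I turn to the propanoyl-bearing carbon at oxygen path. Its saddle point shows 2.10 Å for O2-C6 and 1.91 Å for N3-C4 at the transition state of the propanoyl-bearing carbon at oxygen path. Here O2-C6 has covered 35% of the way to its product bond order, and N3-C4 has covered 51% of the way to its product bond order. N3-C4 is further along than O2-C6 at the transition state of the propanoyl-bearing carbon at oxygen path.

Where does each transition state stand along its path? The transition state is central in both paths.

Next I look at the two rings as products. The reaction energy in electronic energy between the separate, relaxed molecules of the two sides at ωB97M-V/def2-TZVP//B3LYP-D3(BJ)/def2-SVP in the gas phase on the propanoyl-bearing carbon at oxygen path, -11.7 kcal/mol, and that on the propanoyl-bearing carbon at nitrogen path, -10.7 kcal/mol, are about the same.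

One check remains on the two saddle points: the barrier in electronic energy above the separated molecules at B3LYP-D3(BJ)/def2-SVP in the gas phase on the propanoyl-bearing carbon at nitrogen path, 22.7 kcal/mol, is lower than that on the propanoyl-bearing carbon at oxygen path, 24.5 kcal/mol.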